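The forecaster could see the two structures, the bonds that change, the level and the medium. It could see no number of the calculation: no energy, no length, no bond order. The step as drawn is `Fc1cccc([S@@:4]([CH2:1][CH:9]=[CH2:5])=[O:6])c1>>Fc1cccc([S:4][O:6][CH2:5][CH:9]=[CH2:1])c1`.

As drawn, from left to right, this step is a [2,3]-sigmatropic rearrangement of an allylic sulfoxide or selenoxide (the Mislow-Evans type).

What changes between the two sides? On the left, S4 carries O6, the aryl ring with its meta fluorine, and an allyl chain that runs through C1, then C9, then C5. On the right, O6 stands between S4 and C5, and the chain ends in a methylene end at C1. So C5-O6 forms and C1-S4 breaks, while C5-C9 drops to a single bond, C9-C1 rises to a double bond and S4-O6 drops to a single bond. The reacting atoms S4, O6, C5, C9 and C1 form a ring of five atoms at the transition state.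

How high should the barrier be? The forecaster reasoned that nothing in the step is charged and that the electrons simply shift around the ring. It expected the meta fluorine to make the oxygen on sulfur slightly less nucleophilic and to nudge the barrier up a little. The forecaster judged that effect a weak perturbation. It thought the unsubstituted allyl group would leave the step near the intrinsic barrier for its kind.

What should the transition state look like? The forecaster reasoned that trading the sulfur-oxygen double bond for a single bond plus a carbon-oxygen bond would leave the product somewhat less stable. It concluded that the transition state would be central. It expected the forming C5-O6 and the breaking C1-S4 both to be quite extended there, and it guessed a length for each.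

Now the climb itself. Unless something else is named, an energy here is an electronic energy at ωB97M-V/def2-TZVP on geometries from B3LYP-D3(BJ)/def2-SVP in the gas phase, and a barrier is counted from the minimum at the reactant end of the path. For this step, the calculation gives a barrier in electronic energy above the minimum at the reactant end of the path at ωB97M-V/def2-TZVP//B3LYP-D3(BJ)/def2-SVP in the gas phase that comes to 23.5 kcal/mol. The blind forecast of 22.0 kcal/mol for the barrier in electronic energy above the minimum at the reactant end of the path at ωB97M-V/def2-TZVP//B3LYP-D3(BJ)/def2-SVP in the gas phase lies 1.5 kcal/mol under the calculated value and counts as a hit.

What motion carries the molecule across the saddle point? The optimised structure has a single imaginary frequency of 257i cm-1. Of the stretching of the two forming and breaking bonds in the imaginary mode, C5-O6 makes up 70%. The path runs in one stage.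

How long is the new bond on its way? For the carbon-oxygen bond, the computed structures have C5-O6 at 1.44 Å at the product end of the path and C5-O6 at 2.12 Å at the transition state. The forecast of 2.05 Å for C5-O6 is 0.07 Å shorter than the calculated value and counts as a hit.

And the bond that goes? For the carbon-sulfur bond, the same structures have C1-S4 at 1.90 Å at the reactant end of the path and C1-S4 at 2.48 Å at the transition state. The forecast of 2.30 Å for C1-S4 is 0.18 Å shorter than the calculated value.

How far has each bond come? The bond orders are of Wiberg's kind, in the IAO basis and the charges are IAO charges, at B3LYP-D3(BJ)/def2-SVP. The two bonds that form and break carry a bond order of 0.33 for C5-O6 at the transition state and a bond order of 0.33 for C1-S4. Around the ring stand a bond order of 1.47 for C9-C1, a bond order of 1.49 for C5-C9 and a bond order of 1.17 for S4-O6. C5-O6 has covered 34% of the way to its product bond order, and C1-S4 has covered 58% of the way to its product bond order. At the transition state, C1-S4 is further along than C5-O6. On average the two forming and breaking bonds stand at 46% of their change in bond order at the transition state. The blind forecast that the transition state would be central holds: the saddle point is central.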